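In `COc1cccc([C:3]#[N+:2][CH-:8][C:5](C)=[CH2:9])c1>>COc1cccc([C:3]2=[N:2][CH:8]=[C:5](C)[CH2:9]2)c1`, C3-C9 has to be made between the two ends of a chain of five atoms, and no bond has to be broken: as C3-C9 forms, C5-C9 drops to a single bond, C8-C5 rises to a double bond, and C3-N2 goes from a triple to a double bond. The reactant is an open-chain molecule, neutral overall, with a formal positive charge on N2 and a formal negative charge on C8. C3 stands at one end of the chain, triply bonded to N2, and carries a phenyl ring with a methoxy group meta to the point of attachment. C8 carries one hydrogen and links N2 to C5. C5 carries a methyl group and is doubly bonded to C9, the terminal methylene at the other end of the chain. The product is a five-membered ring of C3, N2, C8, C5 and C9 that has no formal charges. In this ring C3 is an imine carbon, C8 is a vinylic carbon with its one hydrogen, and C9 is a ring methylene.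

The numbers of 53 reactions of our own computing, each, as drawn, a 1,5-electrocyclisation of a C-vinyl nitrile ylide, stand together on a card (a summary in numbers, counted over reactions of one class) of this reaction's class; they all start from a nitrile ylide with a prop-1-en-2-yl group on the carbanion carbon and a carbon group on the nitrile carbon, a C-vinyl nitrile ylide with methyl on the nitrile carbon and a group on the inner carbon of the vinyl group or a C-vinyl nitrile ylide with a para-substituted phenyl ring on the nitrile carbon. The setting: electronic energy, ωB97M-V/def2-TZVP//B3LYP-D3(BJ)/def2-SVP, the gas phase; a barrier is measured from the minimum at the reactant end of the path. The card's barriers: median 9.9 kcal/mol; eight in ten from 9.1 kcal/mol to 10.8 kcal/mol. As an estimate for a member left out, the median of the others has a mean absolute error of 0.6 kcal/mol; for 100% of the members it lies within two kcal/mol. For this reaction the estimate, the median of the other members, is 9.9 kcal/mol. This reaction's calculated barrier is 9.6 kcal/mol. Held against the range that eight in ten of the card's barriers fill, this barrier lies inside it. The estimate came out 0.3 kcal/mol too high, a miss smaller than the card's mean error of 0.6 kcal/mol. At the saddle point, C3-C9 measures 2.43 Å to 2.46 Å in eight of ten of the card's reactions, 2.45 Å by the card's estimate and 2.45 Å in the calculation.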